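We begin with what the forecaster can see: the structures, the bonds that change, the level, the medium and what is asked. It can see no number of the calculation. Let us take our time and put the step on the board: `[CH2:9]=[CH:1][c:5]1c2nc(C(NCc3c(cccc3)OC(C)C)=O)ccc2cnc1.C[CH:4]C>>C[CH:4](C)[CH2:9][CH:1][c:5]1cncc2ccc(C(NCc3ccccc3OC(C)C)=O)nc12`.

As drawn, the step is an attack of a carbon radical at the unsubstituted end of a vinyl arene.

We read the drawing slowly. The isopropyl radical carries its unpaired electron on C4. The substrate has a vinyl group on C5 of a fused two-ring system, with C1 bonded to C5 and C9 as the methylene end. The new bond is C9-C4. C9-C1, a double bond in the substrate, drops to a single bond in the product, and the unpaired electron of the product stands on C1.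

Now the forecaster's thinking. The forecaster reasoned that the isopropyl radical would act as an electron-rich, nucleophilic partner. It argued that the two ring nitrogens and the amide group would make the vinyl arene electron-poor, so charge should flow from the radical into the alkene and the ring. The forecaster judged that the step would be clearly exothermic, because a new carbon-carbon single bond would replace a pi bond and the product radical would be stabilized. Both factors should give an early transition state and a small intrinsic barrier. The forecaster expected the forming C9-C4 bond to stay long at the transition state. For the barrier, the forecaster pictured the two partners bound by dispersion, and it reasoned that this contact should add to the climb. It expected some soft modes to stiffen at the transition state and to add free energy there.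

We now leave the forecaster's board and turn to the calculation.

The source of both geometries and energies is the neural network potential OrbMol v2.

Gas-phase free energy (low modes after Grimme, 1 atm and 298 K) is meant, measured from the complex of both partners.

How high is the climb? For this step we find a barrier of 6.7 kcal/mol. The blind guess of 8.0 kcal/mol for the barrier lies 1.3 kcal/mol over the calculated value. The step also carries a -28.0 kcal/mol reaction energy from one end of the path to the other. The barrier counts from a single arrangement and conformer of the partners, and a lower one is not ruled out.

Now the geometry, one column of the board at a time. One column holds C9-C1 measuring 1.33 Å at the reactant end, beside C1-C5 at 1.47 Å at the reactant end of the path. The next holds C9-C1 measuring 1.49 Å at the product end, with C1-C5 at 1.39 Å at the path's end and C9-C4 measuring 1.55 Å in the path's last minimum. The third column, for the saddle point, carries C9-C1 of length 1.35 Å in the transition state and C1-C5 measuring 1.46 Å in the transition state. The forming bond gets its own line in the optimised structure, with C9-C4 of length 2.37 Å at the saddle point. The forecast of 2.32 Å for C9-C4 is 0.05 Å shorter than the calculated value. The potential was fitted to ωB97M-V with def2-TZVPD.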